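Notes for later, from the drawing: `CC(C)[C:9]1=[CH:7][CH:5]=[CH:3][C@H:8]1[SiH3:6]>>CC(C)[C:9]1=[CH:8][C@H:3]([SiH3:6])[CH:5]=[CH:7]1`. The ring has five carbons. In the reactant C8 carries the silyl group and one hydrogen, and its ring neighbours are C3 and C9. C9 carries the isopropyl group, and C3, C5 and C7 each carry one hydrogen. On the right-hand side the isopropyl group is still on C9, while the silyl group now stands on C3. C8 and C3 are directly bonded, so silicon moves between neighbouring ring carbons, and the isopropyl group sits beside the carbon that silicon leaves.

The step drawn here, read from left to right, is a [1,5]-sigmatropic shift of a silyl group around a cyclopentadiene ring.

What has to change? Si6-C3 forms and Si6-C8 breaks. In the ring, C8-C9 rises to a double bond, C5-C7 rises to a double bond, C3-C5 drops to a single bond and C7-C9 drops to a single bond. Open questions for me: does all of this happen in a single passage over one saddle point, or is there an intermediate on the way? How long are the two silicon-carbon contacts at the saddle point, and how far has each bond come? Where between reactant and product does that point lie? How high is it, and where does the step end?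

For scale, the optimised minima have Si6-C8 at 1.92 Å at the reactant end of the path and Si6-C3 at 1.92 Å at the product end of the path. The transition state itself has lengths of 2.14 Å for Si6-C3 and 2.14 Å for Si6-C8 at the transition state. The charges are IAO charges and the bond orders are of Wiberg's kind, in the IAO basis, at B3LYP-D3(BJ)/def2-SVP. On that count, Si6-C3 has covered 51% of the way to its product bond order at the transition state, and Si6-C8 has covered 50% of the way to its product bond order. The same structure shows an Si6-C3 bond order of 0.44 and an Si6-C8 bond order of 0.43. Around the ring, the two bonds that become double stand at a C8-C9 bond order of 1.32 and a C5-C7 bond order of 1.45. The two that become single stand at a C3-C5 bond order of 1.34 and a C7-C9 bond order of 1.41. This is a central transition state, and along the path the bonds change in one stage.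

Silicon trades one ring carbon for another, so what happens to the charge on those two carbons? The carbon it departs from has C8 with a charge of -0.36 e at the reactant end of the path and C8 with a charge of -0.26 e at the transition state. The carbon it arrives at has C3 with a charge of -0.17 e at the reactant end of the path and C3 with a charge of -0.25 e at the transition state.

Now the height. Unless something else is named, an energy here is an electronic energy at ωB97M-V/def2-TZVP on geometries from B3LYP-D3(BJ)/def2-SVP in the gas phase and a barrier is counted from the minimum at the reactant end of the path. In the calculation, the barrier in electronic energy above the minimum at the reactant end of the path in the gas phase, always with the saddle point and the minima on both sides as optimised at B3LYP-D3(BJ)/def2-SVP, comes to 13.6 kcal/mol at B3LYP-D3(BJ)/def2-SVP, 13.2 kcal/mol at B3LYP/6-31G(d), 13.5 kcal/mol at B3LYP-D3(BJ)/6-31G(d), 13.4 kcal/mol at B3LYP-D3(BJ)/def2-TZVP and 12.0 kcal/mol at ωB97M-V/def2-TZVP. And with a continuum around the molecule? The barrier, counted from the reactant at its lowest located minimum, moves by 0.2 kcal/mol on the way from the gas phase into the SMD (solvation model based on density) continuum model of acetonitrile, at B3LYP-D3(BJ)/def2-SVP, in electronic energy: the two values count as about the same. The step ends with a reaction energy that comes to -1.4 kcal/mol between the minima at the two ends of the path, in electronic energy at ωB97M-V/def2-TZVP//B3LYP-D3(BJ)/def2-SVP in the gas phase.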